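The reactant side is a single chain: an imine carbon bearing one hydrogen, a methylene group, and a carboxylic acid group with its carbonyl oxygen and its hydroxyl group. The whole change reads `[H]/N=[CH:2]\[CH2:8][C:3](O)=[O:4]>>[H]/N=[CH:2]\[O:4][C:3](O)=[CH2:8]`. On the product side the imine carbon is bonded to oxygen, and the methylene group is a terminal alkene carbon. C2-O4 forms and C8-C2 breaks, and the reacting atoms make a ring of four atoms at the transition state.

Reactant end of the path, transition state, product end: in that order, the Wiberg orders (IAO basis, at B3LYP-D3(BJ)/def2-SVP) of the bonds that change: C2-O4 0.01, 0.41, 0.98; C8-C2 1.00, 0.33, 0.01; C8-C3 0.96, 1.31, 1.77; C3-O4 1.80, 1.32, 0.99. C8-C2 joins the methylene group to the imine carbon, C2-O4 joins that carbon to the former carbonyl oxygen, and among the bonds that form or break the one furthest along at the transition state is C8-C2, which breaks, at 68% of its change in bond order; the one least far along is C2-O4, which forms, at 41%. The synchronicity at the transition state is 0.76: it is counted only over the bonds that form or break (C2-O4 and C8-C2), not over those that only change their order, and 1 would mean that all of them have gone through the same share of their change in bond order.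

Atom by atom, the IAO charge, at B3LYP-D3(BJ)/def2-SVP, in e at the reactant end of the path, the transition state, the product end: C2 0.05, 0.20, 0.21; C8 -0.33, -0.49, -0.43; C3 0.53, 0.50, 0.39; O4 -0.45, -0.48, -0.34. C8 is the methylene carbon, placed between the imine carbon and the carboxyl carbon in the reactant, and the largest shift toward negative charge among the labelled atoms on the way to the transition state is C8's: 0.16 e. C2 is the imine carbon, doubly bonded to nitrogen on both sides of the reaction and carrying one hydrogen; among the labelled atoms C2 has become more positive by 0.15 e on the way to the transition state, more than any other. Reactant end of the path, transition state, product end: in that order, the sum of the Wiberg orders of the changing bonds that end at one atom: C8 (C8-C2 and C8-C3): 1.96, 1.64, 1.78, the transition state's the lowest of the three; C2 (C2-O4 and C8-C2): 1.01, 0.74, 0.99, the transition state's the lowest of the three.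

For the passage of the imine carbon from the methylene group to the carbonyl oxygen the calculation gives a barrier of 75.1 kcal/mol in electronic energy above the minimum at the reactant end of the path at ωB97M-V/def2-TZVP//B3LYP-D3(BJ)/def2-SVP in the gas phase.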